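Start with the drawing: `C[C:3](=[O:9])/[CH:7]=[CH:8]\[O:6][CH:1]=O>>C/[C:3]([O:9][CH:1]=O)=[CH:7]/[CH:8]=[O:6]`. What sits on the reacting atoms? C1 carries a hydrogen and a doubly bonded oxygen, and it is tied through O6 to C8. That is a formyl group on O6. C3, at the other end of the chain, carries a methyl group and the ketone oxygen O9. C8 and C7 link O6 to C3 through their double bond.

Now replace the hydrogen on C1 with a 4-methoxyphenyl group, and you have `COc1ccc([C:1](=O)[O:6]/[CH:8]=[CH:7]\[C:3](C)=[O:9])cc1`. Where does the change sit? Right on C1, the atom at which both drawn changes happen: O9-C1 forms and O6-C1 breaks. Along the chain, C3-C7 rises to a double bond and C7-C8 drops to a single bond, while O9-C3 drops to a single bond and C8-O6 rises to a double bond.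

What would you expect from that swap? The forecaster pictured a tight transition state with C1 bound to both oxygens. It reasoned that a hydrogen would leave C1 electrophilic and open to O9. It expected the para methoxy group to push electron density into the carbonyl and make C1 a poorer target. It also expected the conjugation of the ring with the carbonyl to weaken on the way to the transition state. The forecaster concluded that the hydrogen member would have the lower barrier by a moderate margin.

The level is ωB97M-V/def2-TZVP//B3LYP-D3(BJ)/def2-SVP in the gas phase and the energies are given in electronic energy, unless something else is named; a barrier is counted from the reactant at its lowest located minimum. The blind forecast that the hydrogen member would have the lower barrier holds: the barrier in electronic energy above the reactant at its lowest located minimum at ωB97M-V/def2-TZVP//B3LYP-D3(BJ)/def2-SVP in the gas phase for the 4-methoxyphenyl member, 21.7 kcal/mol, is higher than that for the hydrogen member, 15.9 kcal/mol. On the size of the gap, the blind forecast of 4.0 kcal/mol for the gap by which the hydrogen member would lie below the other, both barriers taken in electronic energy above the reactant at its lowest located minimum at ωB97M-V/def2-TZVP//B3LYP-D3(BJ)/def2-SVP in the gas phase, came out 1.8 kcal/mol too small, which counts as a hit. The swap on C1, then, comes to this: the barrier in electronic energy above the reactant at its lowest located minimum at ωB97M-V/def2-TZVP//B3LYP-D3(BJ)/def2-SVP in the gas phase of the 4-methoxyphenyl member lies 5.8 kcal/mol above that of the hydrogen member. Place next to it a second pair of barriers: the barrier in electronic energy above the reactant at its lowest located minimum at B3LYP-D3(BJ)/def2-SVP in the gas phase for the hydrogen member, 14.5 kcal/mol, is lower than that for the 4-methoxyphenyl member, 20.4 kcal/mol.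

Now open each transition state. Charges are IAO charges and bond orders are Wiberg bond orders in the IAO basis, at B3LYP-D3(BJ)/def2-SVP. The group was changed on C1. The bond to ask about next is the one arriving there, O9-C1. In the calculation, O9-C1 at the transition state of the 4-methoxyphenyl member, 1.78 Å, is longer than that bond at the transition state of the hydrogen member, 1.71 Å. Then comes the bond leaving C1: O6-C1 at the transition state of the 4-methoxyphenyl member, 1.78 Å, is longer than that bond at the transition state of the hydrogen member, 1.70 Å. How evenly do the two bonds stand within each member? O9-C1 at the transition state of the hydrogen member, 1.71 Å, and O6-C1, 1.70 Å, are about the same. For the other member, O9-C1 at the transition state of the 4-methoxyphenyl member, 1.78 Å, and O6-C1, 1.78 Å, are about the same. And where on the path does the saddle point lie? The transition state is central in both members.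

What charge sits on the reacting atoms? The charge on C1 at the transition state of the 4-methoxyphenyl member, 0.53 e, is more positive than that at the transition state of the hydrogen member, 0.42 e. On the departing oxygen, the charge on O6 at the transition state of the 4-methoxyphenyl member, -0.38 e, is more negative than that at the transition state of the hydrogen member, -0.35 e.

Where does the step end? The reaction energy in electronic energy between the separate, relaxed molecules of the two sides at ωB97M-V/def2-TZVP//B3LYP-D3(BJ)/def2-SVP in the gas phase for the 4-methoxyphenyl member, 5.6 kcal/mol, is higher than that for the hydrogen member, 2.7 kcal/mol.

Does the barrier go along with the O9-C1 distance here?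

In this pair the lower barrier in electronic energy above the reactant at its lowest located minimum at ωB97M-V/def2-TZVP//B3LYP-D3(BJ)/def2-SVP in the gas phase goes with the shorter O9-C1 distance at the transition state.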